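`O=[N+]([O-])c1ccc([C@@H:5]([O:8][CH:9]=[CH2:6])[CH:7]=[CH2:3])cc1`

A: On C5 sit the para-nitrophenyl ring, the ether oxygen O8 and the alkene carbon C7, and C7 is double-bonded to C3. O8 also carries C9, which is double-bonded to C6.

B: Write out the whole step.

A: `O=[N+]([O-])c1ccc([C@@H:5]([O:8][CH:9]=[CH2:6])[CH:7]=[CH2:3])cc1>>O=[N+]([O-])c1ccc(/[CH:5]=[CH:7]\[CH2:3][CH2:6][CH:9]=[O:8])cc1`

B: What class is it?

A: The step drawn here, read from left to right, is a Claisen-type [3,3]-sigmatropic rearrangement of an allyl vinyl or allyl aryl ether, sulfide or amine.

B: Which bonds change?

A: C6-C3 forms and O8-C5 breaks. C9-O8 and C5-C7 rise to double bonds, while C6-C9 and C7-C3 drop to single bonds. At the saddle point the reacting atoms form a ring of six atoms, and its shape is a chair.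

B: What would one expect from the structures alone?

A: The forecaster pictured the breaking O8-C5 bond as partly ionized. It reasoned that the aryl ring would stabilize positive or radical character on C5. It thought the nitro group would blunt that benefit somewhat. The forecaster concluded that the barrier should sit slightly below that of the unsubstituted parent.

B: And the energy of the whole step?

A: The forecaster reasoned that swapping a carbon-oxygen single bond and a carbon-carbon double bond for a carbon-carbon single bond and a carbon-oxygen double bond would release much energy. It expected extra stabilization from the new double bond conjugated with the ring. The cis geometry should cost a little.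

B: How high is the barrier?

A: Here the level is ωB97M-V/def2-TZVP//B3LYP-D3(BJ)/def2-SVP in the gas phase, energies are told in electronic energy and a barrier is measured from the reactant at its lowest located minimum, save where something else is named. The calculation gives a barrier of 32.1 kcal/mol at ωB97M-V/def2-TZVP//B3LYP-D3(BJ)/def2-SVP in the gas phase, in electronic energy, above the reactant at its lowest located minimum. The blind forecast of 26.0 kcal/mol for the barrier in electronic energy above the reactant at its lowest located minimum at ωB97M-V/def2-TZVP//B3LYP-D3(BJ)/def2-SVP in the gas phase lies 6.1 kcal/mol under the calculated value.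

B: Add the vibrations.

A: Zero-point energy brings a barrier of 31.0 kcal/mol at ωB97M-V/def2-TZVP//B3LYP-D3(BJ)/def2-SVP in the gas phase, in electronic energy with zero-point energy, above the reactant at its lowest located minimum. Next comes a barrier of 30.5 kcal/mol at ωB97M-V/def2-TZVP//B3LYP-D3(BJ)/def2-SVP in the gas phase, in enthalpy, above the reactant at its lowest located minimum.

B: And free energy?

A: The harmonic treatment has a barrier of 32.0 kcal/mol at ωB97M-V/def2-TZVP//B3LYP-D3(BJ)/def2-SVP in the gas phase, in free energy (harmonic, 1 atm), above the reactant at its lowest located minimum.

B: What do low modes after Grimme do?

A: Each vibration's entropy is placed between that of a harmonic oscillator and that of a free rotor, the softer vibrations closer to the rotor, while zero-point energy and enthalpy stay harmonic. That treatment yields a barrier of 31.7 kcal/mol at ωB97M-V/def2-TZVP//B3LYP-D3(BJ)/def2-SVP in the gas phase, in free energy (low modes after Grimme, 1 atm), above the reactant at its lowest located minimum.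

B: Now the standard state.

A: The harmonic entry becomes a barrier of 32.0 kcal/mol at ωB97M-V/def2-TZVP//B3LYP-D3(BJ)/def2-SVP in the gas phase, in free energy (harmonic, 1 M), above the reactant at its lowest located minimum. The Grimme entry becomes a barrier of 31.7 kcal/mol at ωB97M-V/def2-TZVP//B3LYP-D3(BJ)/def2-SVP in the gas phase, in free energy (low modes after Grimme, 1 M), above the reactant at its lowest located minimum.

B: Where else can the count start?

A: The minimum at the reactant end of the path is a starting point of its own. From it the calculation has a barrier of 28.7 kcal/mol at ωB97M-V/def2-TZVP//B3LYP-D3(BJ)/def2-SVP in the gas phase, in electronic energy, above the minimum at the reactant end of the path.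

B: Where does the step lead?

A: The path has a -20.5 kcal/mol reaction energy at ωB97M-V/def2-TZVP//B3LYP-D3(BJ)/def2-SVP in the gas phase, in electronic energy, between the minima at the two ends of the path. The geometry level has a -21.1 kcal/mol reaction energy at B3LYP-D3(BJ)/def2-SVP in the gas phase, in electronic energy, between the minima at the two ends of the path. The conformer search yields a -18.5 kcal/mol reaction energy at ωB97M-V/def2-TZVP//B3LYP-D3(BJ)/def2-SVP in the gas phase, in electronic energy, between the reactant and the product, each at its lowest located minimum. The blind forecast of -20.0 kcal/mol for the reaction energy in electronic energy between the reactant and the product, each at its lowest located minimum at ωB97M-V/def2-TZVP//B3LYP-D3(BJ)/def2-SVP in the gas phase lies 1.5 kcal/mol under the calculated value and counts as a hit.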